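The groups on the reacting atoms can be read straight off the drawing: `COC(=O)[C:2]#[N+:3][N-:6]C.Br[C:1]#[CH:9]>>COC(=O)[c:2]1[n:3][n:6](C)[c:1](Br)[cH:9]1`. As drawn, from left to right, this step is a 1,3-dipolar cycloaddition of a nitrile imine to an alkyne.

On the left stands the nitrile imine `C[N-:6][N+:3]#[C:2]C(=O)OC`. Its carbon C2 carries a methyl ester group and is drawn with a triple bond to N3, which bears the formal plus charge. N3 is joined to N6, which bears the formal minus charge and carries a methyl group. The alkyne `[CH:9]#[C:1]Br` has a triple bond between C1, which carries bromine, and C9, which carries a hydrogen. On the right stands `COC(=O)[c:2]1[cH:9][c:1](Br)[n:6](C)[n:3]1`, a neutral pyrazole with a ring of five atoms: C2, N3, N6, C1 and C9. Two bonds form. The new bond C2-C9 joins the carbon with the ester group to the carbon with the hydrogen, and the new bond N6-C1 joins the nitrogen with the methyl group to the carbon with the bromine. The methyl group and the bromine therefore stand on neighbouring ring atoms. C2-N3 and C9-C1, both triple on the left, are ring bonds on the right. No atom leaves either molecule, and no two bonded atoms come apart. The product carries no formal charges.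

A reaction energy is the difference between the separate, relaxed molecules of the two sides; electronic energies in the gas phase are used throughout; one set of geometries, optimised at B3LYP-D3(BJ)/def2-SVP, serves both levels. This step's reaction energy is -118.2 kcal/mol at B3LYP-D3(BJ)/def2-SVP and -110.2 kcal/mol at B3LYP-D3(BJ)/def2-TZVP: the reaction energy shifts by +8.0 kcal/mol. Among the 384 steps counted for this class, the median shift is +8.7 kcal/mol and eight of ten fall between +7.9 kcal/mol and +10.2 kcal/mol; this step, one of those counted, lies inside that span. For a further step in this class, the class's rule gives its reaction energy at B3LYP-D3(BJ)/def2-TZVP as the one at B3LYP-D3(BJ)/def2-SVP plus 8.7 kcal/mol, give or take 1.5 kcal/mol, as far as that span reaches from the median; such a margin covers the move from one level to the other and says nothing of the error left at the second. Applied to this step, the rule turns -118.2 kcal/mol into -109.5 kcal/mol (plus 8.7 kcal/mol), against -110.2 kcal/mol at B3LYP-D3(BJ)/def2-TZVP, 0.7 kcal/mol away, inside the margin.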